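Three bonds are made or cut in `C[CH3:9].[H]/[N:8]=[NH+:1]\[C-:3]=C>>C=[C:3]([NH:1][NH2:8])[CH2:9]C`: C9-C3 forms, N8-H9 forms and C9-H9 breaks. As drawn, one partner is ethane. The other is a chain of a terminal methylene group, a carbon with a formal negative charge, a protonated nitrogen with a formal positive charge, and an outer nitrogen joined to it by a double bond. The product is a hydrazine on a vinylic carbon that also carries an ethyl group. In the calculation where the path begins, the two partners lie side by side in one complex.

Reactant end of the path, transition state, product end: in that order, the named atoms' IAO charges, at B3LYP-D3(BJ)/def2-SVP, in e: C3 -0.11, 0.06, 0.11; C9 -0.37, -0.39, -0.24; H9 0.13, 0.17, 0.24; N8 -0.44, -0.48, -0.45; N1 0.04, -0.11, -0.25. N1 is the inner nitrogen, drawn with the formal positive charge between the carbanionic carbon and the outer nitrogen, and the largest shift toward negative charge among the named atoms on the way to the transition state is N1's: 0.15 e. C3 is the carbon drawn with the formal negative charge, bonded to the terminal methylene group and to N1, and among the named atoms C3 has become more positive by 0.17 e on the way to the transition state, more than any other. By the transition state about half of the shift in charge on the named atoms has taken place.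

Again reactant end, transition state, product end of the path: the Wiberg orders (IAO basis, at B3LYP-D3(BJ)/def2-SVP) of the bonds that change: C9-C3 0.00, 0.33, 1.00; N8-H9 0.01, 0.41, 0.92; C9-H9 0.96, 0.53, 0.00; N1-N8 1.42, 1.13, 1.03. The carbon-carbon bond C9-C3 joins an ethane carbon to the chain, while H9 passes from that same carbon to the outer nitrogen; none of the bonds that form or break is clearly ahead at the transition state: each has gone through 32% to 45% of its change in bond order. The synchronicity at the transition state is 0.90: it is counted only over the bonds that form or break (C9-C3, N8-H9 and C9-H9), not over those that only change their order, and 1 would mean that all of them have gone through the same share of their change in bond order. For the insertion of the chain into the C9-H9 bond of ethane the calculation gives a barrier in electronic energy above the separated molecules at ωB97M-V/def2-TZVP//B3LYP-D3(BJ)/def2-SVP in the gas phase that comes to 28.7 kcal/mol.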